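Study note on one step: `CC(=O)N(C)c1c[c:10]([O:6][CH2:3][CH:4]=[CH2:1])[cH:7][cH:5][cH:11]1>>CC(=O)N(C)C1=C[C:10](=[O:6])[C@H:7]([CH2:1][CH:4]=[CH2:3])[CH:5]=[CH:11]1`.

On seeing the two structures the forecaster reasoned that C7 would have to give up the stabilization of the benzene ring and turn tetrahedral. As drawn, from left to right, this step is a Claisen-type [3,3]-sigmatropic rearrangement of an allyl vinyl or allyl aryl ether, sulfide or amine.

Reading the drawing: O6 is bonded to C10 and carries the allyl chain C3, C4, C1, and C7 is a ring neighbour of C10. C7-C1 forms and O6-C3 breaks. C10-O6 rises to a double bond, C3-C4 rises to a double bond, and C4-C1 drops to a single bond. The atoms O6, C3, C4, C1, C7 and C10 make up the six-membered ring of the shift, here in a boat.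

The forecaster reasoned that the loss at C7 would make this step harder than the same shift in a simple aliphatic vinyl ether. It thought the boat would add a penalty over a chair through eclipsing and poorer overlap at both termini. The amide group was thought to be close to neutral for the reacting carbon. The forecaster inferred one figure for the barrier from these items. For the saddle point the forecaster pictured a roughly synchronous shift. It expected O6-C3 to be stretched to a length shorter than that of C7-C1, and it judged the transition state central.

Now the calculation. The saddle point has a single imaginary frequency of 358i cm-1. The ether linkage starts out with O6-C3 measuring 1.42 Å at the reactant end of the path. The optimised structure then has O6-C3 measuring 2.19 Å at the transition state. The forecast of 1.95 Å for O6-C3 proved 0.24 Å too short. On the carbon side the same structure has C7-C1 measuring 2.27 Å. The forecast of 2.25 Å for C7-C1 proved 0.02 Å too short, which counts as a hit. The finished bond comes to C7-C1 measuring 1.57 Å at the product end of the path.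

By bond order is meant the Wiberg bond order in the IAO basis, by charge the IAO charge, at B3LYP-D3(BJ)/def2-SVP. The two drawn bonds appear as C7-C1 with a bond order of 0.34 at the transition state and O6-C3 with a bond order of 0.26. Around the six-membered ring stand C10-O6 with a bond order of 1.46, C3-C4 with a bond order of 1.53 and C4-C1 with a bond order of 1.43. The carbon ring has C7-C10 with a bond order of 1.17, C7-C5 with a bond order of 1.27 and C5-C11 with a bond order of 1.58.

How far have the two drawn bonds come? C7-C1 has covered 36% of the way to its product bond order, and O6-C3 has covered 73% of the way to its product bond order. The two forming and breaking bonds have made 55% of their change in bond order on average. The calculation pairs this with a synchronicity of 0.66 at the transition state. By these bond orders the shift is less synchronous than the forecaster pictured, with O6-C3 ahead of C7-C1. The blind forecast that the transition state would be central holds: the saddle point is central. The path runs in one stage, and along the path O6-C3 changes before C7-C1. Looking at the motion over the saddle, C7-C1 makes up 56% of the stretching of the two forming and breaking bonds in the imaginary mode, and O6-C3 makes up 44% of the stretching of the two forming and breaking bonds in the imaginary mode.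

Next the atoms of the ether linkage. O6 goes with O6 with a charge of -0.33 e at the reactant end of the path, then O6 with a charge of -0.46 e at the transition state. Its partner goes with C3 with a charge of -0.04 e at the reactant end of the path, then C3 with a charge of -0.16 e at the transition state.

Energies come at the end of these notes. Unless something else is named, an energy here is an electronic energy at ωB97M-V/def2-TZVP on geometries from B3LYP-D3(BJ)/def2-SVP in the gas phase and a barrier is counted from the minimum at the reactant end of the path. Between the two ends the step comes out with a 9.6 kcal/mol reaction energy at ωB97M-V/def2-TZVP//B3LYP-D3(BJ)/def2-SVP in the gas phase, in electronic energy, between the minima at the two ends of the path.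

How high is the climb? Keeping the structures of the saddle point and of the minima on both sides as B3LYP-D3(BJ)/def2-SVP gave them, the barrier in electronic energy above the minimum at the reactant end of the path in the gas phase is 37.6 kcal/mol at B3LYP-D3(BJ)/def2-SVP, 39.5 kcal/mol at PBE0-D3(BJ)/def2-TZVP, 43.2 kcal/mol at ωB97X-D/6-311+G(d,p), 44.5 kcal/mol at ωB97X-D/def2-TZVP and 44.7 kcal/mol at ωB97M-V/def2-TZVP. The blind forecast of 38.0 kcal/mol for the barrier in electronic energy above the minimum at the reactant end of the path at ωB97M-V/def2-TZVP//B3LYP-D3(BJ)/def2-SVP in the gas phase proved 6.7 kcal/mol too low.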